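For the step `Fc1ccccc1[CH2:2][C:1][Cl:7]>>Fc1ccccc1/[CH:2]=[CH:1]\[Cl:7]`, which bonds have to change, what sits at the reacting atoms, and how high is the barrier? The bond H2-C1 has to be made and the bond H2-C2 has to be broken, and C2-C1 rises to a double bond. As drawn, from left to right, this step is a 1,2-shift of hydrogen in a singlet carbene.

The reactant `Fc1ccccc1[CH2:2][C:1][Cl:7]` is a neutral molecule built from a benzene ring, a chain of two carbon atoms and one chlorine atom. The ring has six carbon atoms and carries one fluorine atom. The fluorine atom and the chain stand on neighbouring ring carbons, an ortho arrangement. C2 is the chain atom bound to the ring: a methylene carbon with four single bonds, to the ring carbon, to C1, to H2 and to a second hydrogen, which carries no label and keeps its bond to C2. C1 is the carbene centre: as drawn it has exactly two neighbours, C2 and Cl7, and carries no hydrogen. The migrating atom is H2, and the carbon it starts from and the carbon it ends on, C2 and C1, are directly bonded to each other. Cl7 stays on C1 in the drawn product, and C1-Cl7 is drawn as a single bond on both sides. The fluorine atom and the ring carbons keep their drawn connections.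

The product `Fc1ccccc1/[CH:2]=[CH:1]\[Cl:7]` is an alkene, and what is new in it is the H2-C1 bond and the double bond between C2 and C1. C1 now bears the former H2 and Cl7, C2 bears its unnamed hydrogen and the ring, and the double bond as drawn has the ring and Cl7 on the same side.

Barriers from the reactant at its lowest located minimum, in electronic energy, in the gas phase, on geometries optimised at B3LYP-D3(BJ)/def2-SVP.

The barrier of this step: 11.2 kcal/mol at B3LYP-D3(BJ)/def2-SVP; 12.0 kcal/mol at B3LYP-D3(BJ)/def2-TZVP; the move, +0.8 kcal/mol.

In its class, 117 steps computed alike, the same change comes to +1.0 kcal/mol in the median and to between +0.3 kcal/mol and +1.8 kcal/mol in eight of ten: this step lies inside that span.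

For a next step of this class computed alike: add the class's median to the barrier at B3LYP-D3(BJ)/def2-SVP and allow for 0.8 kcal/mol: in eight of ten or more of these steps the sum lay that near the barrier at B3LYP-D3(BJ)/def2-TZVP.

This step's own sum, 12.2 kcal/mol, misses its barrier at B3LYP-D3(BJ)/def2-TZVP by 0.2 kcal/mol: within the allowance; with nothing added the two barriers lie 0.8 kcal/mol apart; this step is one of the 117 steps counted.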